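The ethyl member: `CC[C:1]1=[CH:5][S:4][C:7](C)(C)[CH:9]=[CH:2]1>>CC/[C:1]([CH:5]=[S:4])=[CH:2]/[CH:9]=[C:7](C)C`

The 4-pyridyl member: `C[C:7]1(C)[CH:9]=[CH:2][C:1](c2ccncc2)=[CH:5][S:4]1>>C[C:7](C)=[CH:9]/[CH:2]=[C:1](/c1ccncc1)[CH:5]=[S:4]`

Read from left to right, both reactions drawn here are of one class: each is a six-electron ring opening of a 2H-thiopyran, in which the bond from sulfur to the saturated ring carbon breaks, to an open-chain thiocarbonyl compound with a cis middle double bond.

Same in both: the ring. It has six atoms, S4, C5, C1, C2, C9 and C7, with sulfur sitting between C5 and C7. C7 is the saturated ring carbon and carries two methyl groups. C5, C2 and C9 carry one hydrogen each. The drawn ring double bonds join C1 to C5 and C2 to C9.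

The bond changes are shared too. S4-C7 breaks, and no bond forms anywhere. S4-C5 rises to a double bond, C7-C9 rises to a double bond, and C2-C1 rises to a double bond. C9-C2 drops to a single bond, and C1-C5 drops to a single bond.

The difference is the group on C1. The ethyl member has a two-carbon chain there; the 4-pyridyl member has a pyridine ring, bonded through the carbon opposite its nitrogen. C1 is neither end of S4-C7: it lies two bonds from S4 and three from C7. It is the shared atom of C1-C5 and C2-C1.

Each product is an open chain: S4 doubly bonded to C5, C5 on C1, which keeps its group, then C2, C9 and C7, with the two methyl groups on C7.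

Two barriers that lie 1.0 kcal/mol or less apart count as too close to call; a barrier means, for both members, the height above the reactant at its lowest located minimum; the barriers are given in electronic energy, in the gas phase; one set of geometries, from B3LYP-D3(BJ)/def2-SVP, serves both levels.

The ethyl member's barrier stands at 31.4 kcal/mol and the 4-pyridyl member's at 30.6 kcal/mol at M06-2X/def2-TZVP; at 0.8 kcal/mol apart the two are too close to call.

At ωB97M-V/def2-TZVP the barrier is 32.9 kcal/mol for the ethyl member and 31.8 kcal/mol for the 4-pyridyl member: the 4-pyridyl member has the lower barrier, by 1.1 kcal/mol.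

The ethyl member's barrier moves by +1.5 kcal/mol from M06-2X/def2-TZVP to ωB97M-V/def2-TZVP, the 4-pyridyl member's by +1.2 kcal/mol; the gap, the 4-pyridyl member's barrier less the ethyl member's, goes from -0.8 kcal/mol to -1.1 kcal/mol: a move of 0.3 kcal/mol.

Across 263 counted pairs of 242 reactions in this class, by size, the median move is 1.2 kcal/mol for a barrier and 0.2 kcal/mol for a gap, and eight gaps of ten move by 0.4 kcal/mol or less; among the 154 pairs with a called gap at M06-2X/def2-TZVP the order is the same at ωB97M-V/def2-TZVP for 148, the other way round for none and too close to call for 6; the count takes in this pair too.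

Should a further pair of this class come up, the gap at ωB97M-V/def2-TZVP is estimated as the gap at M06-2X/def2-TZVP, plus or minus 0.4 kcal/mol in eight cases of ten; the barriers themselves move at least twice as far: 1.2 kcal/mol in the median against 0.2 kcal/mol; how true either level is lies outside these numbers.

For this pair the gap's move is 0.3 kcal/mol: within the 0.4 kcal/mol that covers eight cases of ten; and an order that cannot be called at M06-2X/def2-TZVP is called at ωB97M-V/def2-TZVP: the lower barrier is the 4-pyridyl member's.

How often such an estimate holds was counted on some computed cases of the class; for further cases it may hold less often.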